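`C=[C:2](O)[C:9](=C)[C:4](O)=[O:7]`

Which groups sit on the reacting atoms? C4 is the carbon of a carboxylic acid group, with O7 as its carbonyl oxygen and a hydroxyl group on the same carbon. C2 carries a hydroxyl group and, by a double bond, a methylene end. C9 stands between C2 and C4 and carries a second methylene end by a double bond. The step as drawn is `C=[C:2](O)[C:9](=C)[C:4](O)=[O:7]>>C=[C:2](O)[O:7][C:4](O)=[C:9]=C`.

Sorted by what happens to the bonds, this step stands with steps that start from one molecule, from two public data sets, recomputed at one level, in which likewise a carbon-oxygen bond forms, a carbon-carbon bond breaks, a carbon-carbon single bond becomes a double bond and a carbon-oxygen double bond becomes a single bond. The class takes in which changing bonds share an atom and leaves out all else in a structure; in size the members go up to 10 non-hydrogen atoms.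

What kind of molecule is the reactant? Its two carbon-carbon double bonds flank the C2-C9 single bond, so it is an open-chain diene. The hydroxyl group on C2 makes one end of that diene an enol, and the acid group hangs on C9. No atom carries a formal charge.

Which bonds change? C2-O7 forms and C2-C9 breaks. C4-C9 rises to a double bond and C4-O7 drops to a single bond. All four bonds run among C2, C9, C4 and O7, and at the saddle point these reacting atoms form a ring of four atoms.

What is new in the product? It is an open-chain ether with an allene unit. O7 now bridges C2 and C4, and C9 now bears two double bonds, one to C4 and one to its methylene end.

Both barriers count from the minimum at the reactant end of the path, at B3LYP-D3(BJ)/def2-SVP, with geometries and harmonic frequencies of that level, as an ideal gas at 298.15 K and 1 atm; in this class one molecule passes through the saddle point. Zero-point energy, thermal enthalpy and entropy all change on the way up; the first two changes, and minus the temperature times the third, make the electronic barrier a free energy of activation. This step's barrier: 85.9 kcal/mol in electronic energy, 84.2 kcal/mol in free energy; the correction is -1.7 kcal/mol. The class is counted over 244 steps: their median correction is -1.8 kcal/mol, and four in five of them fall between -3.2 kcal/mol and -0.4 kcal/mol; the step told here lies inside that range. An estimate for a further step of the class: its electronic barrier with 1.8 kcal/mol taken off, give or take 1.4 kcal/mol; at least four counted steps in five bear that out. 85.9 kcal/mol less 1.8 kcal/mol leaves 84.1 kcal/mol; computed: 84.2 kcal/mol; the gap, 0.1 kcal/mol, lies inside the margin.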